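Look at the left side of `c1coc(-c2cccc[n:3]2)c1.C[C:7](=[O:2])[O:8][OH:6]>>c1coc(-c2cccc[n+:3]2[O-:6])c1.C[C:7]([OH:2])=[O:8]`. The reacting nitrogen N3 sits in a six-membered ring, and the ring carbon next to it carries a five-membered ring that contains oxygen. In the other partner, O6 holds H6 and is bonded to O8. O8 is bonded to C7, which also carries the carbonyl oxygen O2 and a methyl group.

The step drawn here, read from left to right, is an oxidation of a pyridine at nitrogen to its N-oxide by a peracid.

Which bonds must change? Two bonds form, N3-O6 and H6-O2, and two break, O6-H6 and O6-O8. In the drawing, C7-O2 drops to a single bond and O8-C7 rises to a double bond. On the right, N3 bears a positive formal charge and O6 a negative one.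

All of this passes through one saddle point, and several questions about it stay open. How high does it lie? From where is that height counted? How does the number respond to the level of theory and to the medium?

Height comes first. Read every energy as electronic energy at ωB97M-V/def2-TZVP on geometries from B3LYP-D3(BJ)/def2-SVP in the gas phase unless the sentence names something else, and every barrier as measured from the separated molecules. The step has a barrier above the separated molecules, in electronic energy at ωB97M-V/def2-TZVP//B3LYP-D3(BJ)/def2-SVP in the gas phase that comes to 22.4 kcal/mol.

From where is that height counted? The separated molecules are one starting point. The complex of the two partners at the reactant end of the path is the other, and from there the step has a barrier above the complex of the two partners, in electronic energy at ωB97M-V/def2-TZVP//B3LYP-D3(BJ)/def2-SVP in the gas phase that comes to 31.0 kcal/mol. Counted from the complex of the two partners the barrier in electronic energy at B3LYP-D3(BJ)/def2-SVP in the gas phase is 14.6 kcal/mol higher than counted from the separated molecules. One caution: in a basis of this size each partner borrows the other's basis functions once the two are close, which lowers the complex and the transition state by a few kcal/mol against the separated molecules (basis-set superposition).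

What becomes of the barrier when the structures stay and the method of the energy changes? Keeping the structures of the saddle point and of the minima on both sides as B3LYP-D3(BJ)/def2-SVP gave them, the barrier in electronic energy above the separated molecules in the gas phase is 10.1 kcal/mol at B3LYP-D3(BJ)/def2-SVP, 9.4 kcal/mol at B3LYP-D3(BJ)/6-31G(d), 12.7 kcal/mol at B3LYP-D3(BJ)/def2-TZVP, 17.0 kcal/mol at PBE0-D3(BJ)/def2-TZVP and 22.4 kcal/mol at ωB97M-V/def2-TZVP.

Each alternative can also be set beside the level that produced the geometries. Two of them keep the functional and change the basis set. For the first of these, set against B3LYP-D3(BJ)/def2-SVP, B3LYP-D3(BJ)/6-31G(d)//B3LYP-D3(BJ)/def2-SVP moves the barrier, counted from the separated molecules, by 0.7 kcal/mol, which counts as about the same, both in electronic energy in the gas phase. For the second, set against B3LYP-D3(BJ)/def2-SVP, B3LYP-D3(BJ)/def2-TZVP//B3LYP-D3(BJ)/def2-SVP raises the barrier, counted from the separated molecules, by 2.6 kcal/mol, both in electronic energy in the gas phase. The third alternative here changes the functional as well, and in that case set against B3LYP-D3(BJ)/def2-SVP, PBE0-D3(BJ)/def2-TZVP//B3LYP-D3(BJ)/def2-SVP raises the barrier, counted from the separated molecules, by 6.9 kcal/mol, both in electronic energy in the gas phase.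

Does a surrounding continuum move the barrier? Four treatments address this, two for each of two solvents. With the first treatment, the barrier, counted from the separated molecules, falls by 2.8 kcal/mol on the way from the gas phase into a conductor-like polarizable continuum model of acetonitrile, at B3LYP-D3(BJ)/def2-SVP, in electronic energy. With the second, the barrier, counted from the separated molecules, falls by 1.2 kcal/mol on the way from the gas phase into the SMD (solvation model based on density) continuum model of acetonitrile, at B3LYP-D3(BJ)/def2-SVP, in electronic energy. Turning to the other solvent, the barrier, counted from the separated molecules, falls by 1.4 kcal/mol on the way from the gas phase into a conductor-like polarizable continuum model of toluene, at B3LYP-D3(BJ)/def2-SVP, in electronic energy. With the fourth treatment, the barrier, counted from the separated molecules, moves by 0.6 kcal/mol, which counts as about the same, on the way from the gas phase into the SMD (solvation model based on density) continuum model of toluene, at B3LYP-D3(BJ)/def2-SVP, in electronic energy.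

Where does the step lead? It ends at `[O-][n+]1ccccc1-c1ccco1` and `CC(=O)O`. The step has a reaction energy between the minima at the two ends of the path, in electronic energy at ωB97M-V/def2-TZVP//B3LYP-D3(BJ)/def2-SVP in the gas phase that comes to -24.5 kcal/mol. The path shows a reaction energy between the minima at the two ends of the path, in electronic energy at B3LYP-D3(BJ)/def2-SVP in the gas phase that comes to -27.0 kcal/mol.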